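The bonds to account for are those labelled in `c1c(N2[C@H]3C[C@@H](C2)NC3)cc([c:8](n1)[Cl:7])OC.c1cc[n-:4]n1>>O(C)c1[c:8](ncc(c1)N1C[C@H]2NC[C@@H]1C2)-[n:4]1cccn1.[Cl-:7]`: C8-N4 forms and C8-Cl7 breaks. As drawn, the step is an attack by an anionic nucleophile on an aromatic carbon that carries a halogen. In the substrate, C8 is a carbon of the six-membered ring, bonded to the ring nitrogen, to the ring carbon that bears the methoxy group, and to Cl7. In the pyrazolide the formal negative charge is drawn on N4. In the products N4 is bonded to C8 and Cl7 stands alone as chloride. None of that gives an energy. What has to be known? How high is the saddle point between these two sides, what kind of energy is being quoted, and from which zero is it counted? Each question needs its own answer before any single figure deserves the name of the barrier.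

A number needs a convention: barriers start from the separated molecules, as gas-phase electronic energy, save where noted. The source of coordinates and energies is OrbMol v2 (a neural network potential). On that convention this step carries a barrier of 8.6 kcal/mol, in electronic energy, above the isolated molecules. The barrier is that of one initial conformer.

Is electronic energy the right currency, though? A sceptic asks what the vibrations contribute, and the calculation carries the count as far as free energy. In the treatment of low modes after Grimme, each vibration's entropy lies between that of a harmonic oscillator and that of a free rotor, the softer vibration lying closer to the rotor, while zero-point energy and enthalpy stay harmonic. In free energy this step carries a barrier of 21.2 kcal/mol, in free energy (low modes treated after Grimme, at 298 K and 1 atm), above the separated molecules. How far apart do the two kinds lie? On the scale of free energy, the barrier counted from the isolated molecules lies 12.6 kcal/mol above its value in electronic energy.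

That leaves the zero. Two partners can be taken as separate molecules or as the pair they form once in contact, and a sceptic wants both. Taken the second way, this step shows a barrier of 37.5 kcal/mol, in electronic energy, above the complex of both partners. What separates the two zeros? From the complex of the two partners the electronic barrier is 28.9 kcal/mol higher than from the separate molecules. The same saddle point, in free energy, carries a barrier of 37.1 kcal/mol, in free energy, above the complex of both partners.

Where does the step lead, with N4 on C8 and Cl7 gone as chloride? The step has a -25.6 kcal/mol reaction energy, in electronic energy, from the first minimum to the last, with the products together as one complex (a count from the complex of the reactants, not from the separated molecules). The potential was built to copy ωB97M-V in def2-TZVPD. To agree with DFT on steps of this kind, the energy of the saddle point was lowered by three tenths of a kcal/mol.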